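What happens to this open chain when it closes, and how high is the barrier?

Let us begin with the drawing, and with the groups that sit on the reacting atoms: `CCC/[C:1]([CH-:3][N+:2]#[C:5]C)=[N:7]\C>>CCC[c:1]1[cH:3][n:2][c:5](C)[n:7]1C`. As drawn, from left to right, this step is a ring closure of a C-imidoyl nitrile ylide to an imidazole.

Read the reactant along its chain, one atom at a time. C5 carries a methyl group and is joined to N2 by a triple bond. N2 has the formal positive charge, and its other neighbour is C3. C3 carries one hydrogen and the formal negative charge, and it links N2 to C1. C1 carries the propyl chain and is joined to N7 by a double bond. N7 carries a methyl group. So the chain of reacting atoms runs C5, N2, C3, C1, N7, and its two ends, C5 and N7, have no bond between them in the reactant.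

Now compare the two sides of the arrow, bond by bond. Four bonds change. C5-N7 forms, and it is the one new bond of the step. It joins the two ends of the chain, with N2, C3 and C1 lying between them. No bond breaks, and every atom keeps the neighbours it had. C5-N2 drops from a triple bond to a double bond. C1-N7 drops to a single bond. C3-C1 rises to a double bond. The propyl chain, the hydrogen and the two methyl groups stand outside these changes.

The product is a neutral five-membered ring of three carbons and two nitrogens. The formal charges of the reactant are gone from the drawing. In the ring, C5 has three neighbours, its methyl carbon, N2 and N7, and N7 has three as well, its methyl carbon, C1 and C5, while N2 carries no group and the propyl chain stands on C1 beside the hydrogen on C3.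

Counted from the reactant at its lowest located minimum; in this class one molecule passes through the saddle point; all at B3LYP-D3(BJ)/def2-SVP, geometries and harmonic frequencies too, as an ideal gas at 298.15 K and 1 atm. The Gibbs free energy of activation is the electronic barrier plus the changes in zero-point energy and thermal enthalpy, plus the entropy term, which is minus the temperature times the change in entropy. This reaction's barrier: 2.6 kcal/mol in electronic energy, 2.4 kcal/mol in free energy; the correction is -0.2 kcal/mol. Four in five of 43 counted reactions of the class show a correction from +0.2 kcal/mol to +1.1 kcal/mol, median +0.7 kcal/mol; here it lies under that range. For a further reaction of the class: its electronic barrier plus 0.7 kcal/mol, margin 0.5 kcal/mol: enough in at least four of five counted reactions. This reaction's own sum, 3.3 kcal/mol, misses the computed 2.4 kcal/mol by 0.9 kcal/mol: outside the margin.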